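`C1C[C:3](=[O+:5][O-:1])C1.N#CCC[NH2:7]`

Which bonds change when the two molecules of this step become one, and what do the computed numbers say of this step and of a further step of its class? On the left, C3 of `C1C[C:3](=[O+:5][O-:1])C1` carries two methylene groups of a four-membered carbon ring and a double bond to O5, and O5 carries O1; N7 of `N#CCC[NH2:7]` carries two hydrogens, H7 among them, and a chain of two methylene groups ending in the cyano group. On the right stands the single molecule `N#CCC[NH:7][C:3]1([O:5][OH:1])CCC1`. As drawn, from left to right, this step is an addition of an N-H bond across a carbonyl oxide. In the carbonyl oxide, O5 bears a formal positive charge and O1 a formal negative one. On the product side, C3-N7 is a new bond, joining the amine nitrogen to the ring carbon. O1-H7 is also a new bond. N7-H7 is gone: H7 passes from N7 to O1. C3-O5 drops to a single bond. In the product, C3 bears N7, O5 and the two ring methylene groups, and O5 links C3 to O1, which ends in H7. The product carries no formal charges.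

One set of geometries, optimised at B3LYP-D3(BJ)/def2-SVP, serves both levels; all energies are electronic energies in the gas phase; a reaction energy is the difference between the separate, relaxed molecules of the two sides. The reaction energy of this step is -43.5 kcal/mol at B3LYP/def2-SVP, -51.0 kcal/mol at B3LYP-D3(BJ)/def2-SVP; that is a shift of -7.5 kcal/mol. Over 41 counted steps of this class, the shift has its median at -6.8 kcal/mol; -8.6 kcal/mol to -5.0 kcal/mol holds eight of ten; this step, one of those counted, lies inside that span. For a further step in this class, take 6.8 kcal/mol off its reaction energy at B3LYP/def2-SVP to estimate the one at B3LYP-D3(BJ)/def2-SVP, give or take 1.8 kcal/mol, as far as that span reaches from the median; such a margin covers the move from one level to the other and says nothing of the error left at the second. On this step: -43.5 kcal/mol less 6.8 kcal/mol gives -50.3 kcal/mol; the value computed at B3LYP-D3(BJ)/def2-SVP is -51.0 kcal/mol; the difference, 0.7 kcal/mol, is inside the margin; taken over unchanged, the value at B3LYP/def2-SVP would lie 7.5 kcal/mol from the one at B3LYP-D3(BJ)/def2-SVP.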